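One bond has to be made and one has to be broken in `CCC(=O)c1cc[c:7]([O:8][C:4](C)=[S:3])cc1>>CCC(=O)c1cc[c:7]([S:3][C:4](C)=[O:8])cc1`: C7-S3 forms and C7-O8 breaks. As drawn, from left to right, this step is a 1,3 shift of an aryl group from oxygen to sulfur in O-aryl thiono compounds. The drawn structures show what else must happen around these two bonds. In the reactant, O8 links the ring carbon C7 to C4, and C4 carries a methyl group and a double bond to S3. In the product, S3 is the link between C7 and C4, and O8 is the atom doubly bonded to C4. O8-C4 rises to a double bond, and C4-S3 drops to a single bond. A ketone group stands para to C7 on the ring, and its bonds are drawn alike on both sides.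

Three questions open from here. How high is the saddle point that connects these two structures? Does that figure move when the structures stay fixed and only the level of theory changes? And where does the step lead in energy?

What follows is electronic energy at ωB97M-V/def2-TZVP on geometries from B3LYP-D3(BJ)/def2-SVP in the gas phase, with each barrier counted from the reactant at its lowest located minimum, wherever nothing else is named. For this step the calculation arrives at a barrier of 41.9 kcal/mol above the reactant at its lowest located minimum, in electronic energy at ωB97M-V/def2-TZVP//B3LYP-D3(BJ)/def2-SVP in the gas phase. That figure belongs to one saddle point, yet the same saddle point can be quoted with several different numbers, all correct, and what each of them means depends on how it was obtained.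

Consider the level of theory. One set of structures, the saddle point and the minima on both sides as optimised at B3LYP-D3(BJ)/def2-SVP, gives a barrier in electronic energy above the reactant at its lowest located minimum in the gas phase of 40.0 kcal/mol at B3LYP-D3(BJ)/def2-SVP, 39.5 kcal/mol at B3LYP-D3(BJ)/6-31G(d), 40.5 kcal/mol at PBE0-D3(BJ)/def2-SVP, 38.5 kcal/mol at PBE0-D3(BJ)/def2-TZVP and 41.9 kcal/mol at ωB97M-V/def2-TZVP. Each of these values can be set against the one from the level that supplied the geometries. Take a change of basis set alone: from B3LYP-D3(BJ)/def2-SVP to B3LYP-D3(BJ)/6-31G(d)//B3LYP-D3(BJ)/def2-SVP the barrier, counted from the reactant at its lowest located minimum, moves by 0.5 kcal/mol: the two values count as about the same; both barriers are in electronic energy in the gas phase. A change of functional on the same basis set comes next: from B3LYP-D3(BJ)/def2-SVP to PBE0-D3(BJ)/def2-SVP//B3LYP-D3(BJ)/def2-SVP the barrier, counted from the reactant at its lowest located minimum, moves by 0.5 kcal/mol: the two values count as about the same; both barriers are in electronic energy in the gas phase. Then functional and basis set change in one move: from B3LYP-D3(BJ)/def2-SVP to PBE0-D3(BJ)/def2-TZVP//B3LYP-D3(BJ)/def2-SVP the barrier, counted from the reactant at its lowest located minimum, falls by 1.5 kcal/mol; both barriers are in electronic energy in the gas phase. These comparisons record the spread of the values; which value is right is a question they leave open.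

What remains is the place where the step leads. The step has a reaction energy of -10.8 kcal/mol between the minima at the two ends of the path, in electronic energy at B3LYP-D3(BJ)/def2-SVP in the gas phase. The calculation returns a reaction energy of -11.6 kcal/mol between the minima at the two ends of the path, in electronic energy at ωB97M-V/def2-TZVP//B3LYP-D3(BJ)/def2-SVP in the gas phase.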